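`C1CC1[C:2]#[N+:3][O-:5].COC[C:8]#[CH:1]>>COC[c:8]1[o:5][n:3][c:2](C2CC2)[cH:1]1`

`C[C:2]#[N+:3][O-:5].COC[C:8]#[CH:1]>>COC[c:8]1[o:5][n:3][c:2](C)[cH:1]1`

As drawn, from left to right, either reaction is a 1,3-dipolar cycloaddition of a nitrile oxide to an alkyne.

Both reactions start from the same small terminal alkyne. Its triple bond runs between C1, which carries a hydrogen, and C8, which carries a methoxymethyl group. Both also bring the same reacting unit of the nitrile oxide: C2 triple-bonded to N3, with N3 positively charged and bonded to O5, which carries the negative charge. Two new bonds form in each reaction. C2-C1 joins the carbon end of the nitrile oxide to the alkyne carbon with the hydrogen, and O5-C8 joins the oxygen end to the alkyne carbon with the methoxymethyl group. No bond breaks as drawn: N3-O5, C2-N3 and C1-C8 stay in place as bonds of the new ring. The one group that changes sits directly on C2, an atom that takes on a new bond. The cyclopropyl member has a three-membered carbon ring there, joined through one ring carbon, and the methyl member has a methyl group. The cyclopropyl member gives an isoxazole, a five-membered ring of O5, N3, C2, C1 and C8, with the cyclopropyl group on C2, the methoxymethyl group on C8 and a hydrogen on C1. The methyl member gives the matching isoxazole with a methyl group on C2.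

Each structure is optimised at B3LYP-D3(BJ)/def2-SVP, and the harmonic frequencies are computed on it at the same level; the zero of both barriers is the separated molecules; two barriers that lie 1.0 kcal/mol or less apart count as too close to call; the numbers compared are barriers at B3LYP-D3(BJ)/def2-SVP in the gas phase; zero-point-corrected means that the zero-point energy of the harmonic vibrations is added to the electronic energy.

In electronic energy one finds a barrier of 8.1 kcal/mol for the cyclopropyl member and of 9.3 kcal/mol for the methyl member; between the two lies a gap of 1.2 kcal/mol, the cyclopropyl member being the lower.

In the zero-point-corrected energy, the cyclopropyl member has a barrier of 8.7 kcal/mol and the methyl member one of 9.8 kcal/mol: the cyclopropyl member has the lower barrier, by 1.1 kcal/mol.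

Between electronic energy and the zero-point-corrected energy the two barriers move by +0.6 kcal/mol (the cyclopropyl member) and +0.5 kcal/mol (the methyl member); taken as the methyl member's barrier less the cyclopropyl member's, the gap is +1.2 kcal/mol in electronic energy and +1.1 kcal/mol in the zero-point-corrected energy, a move of 0.1 kcal/mol.

Over 182 counted pairs, made of 139 reactions of this class, a gap moves by 0.1 kcal/mol in the median where a barrier moves by 0.6 kcal/mol (sizes alone), and by 0.3 kcal/mol or less in eight pairs of ten; among the 99 pairs with a called gap in electronic energy the order is the same in the zero-point-corrected energy for 97, the other way round for none and too close to call for 2; this pair is one of those counted.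

If a further pair of this class is in question, what the gap is in electronic energy serves as the estimate in the zero-point-corrected energy, and eight of ten stay within 0.3 kcal/mol of that; a barrier by itself moves by 0.6 kcal/mol in the median, at least twice as far as a gap (0.1 kcal/mol); none of these numbers says how accurate the harmonic treatment is.

With 0.1 kcal/mol, the move of this pair's gap lies within the allowance of 0.3 kcal/mol; the order of the two holds, with the cyclopropyl member the lower in electronic energy as in the zero-point-corrected energy.

How often such an estimate holds was counted on some computed cases of the class; for further cases it may hold less often.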